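`O=[N+]([O-])c1cccc([C@:7]2(C(F)(F)F)[CH2:9][C:8](=O)[O:1]2)c1`

Which bonds have to be made and broken among C7, C9, C8 and O1 in `O=[N+]([O-])c1cccc([C@:7]2(C(F)(F)F)[CH2:9][C:8](=O)[O:1]2)c1>>O=[C:8]=[O:1].O=[N+]([O-])c1cccc([C:7](C(F)(F)F)=[CH2:9])c1`? As drawn, from left to right, this step is a loss of carbon dioxide from a beta-lactone ([2+2] cycloreversion to an alkene).

Look at the left side, and you see a single molecule. What is it built around? A four-membered ring of C7, C9, C8 and O1. C8 is the carbonyl carbon of the lactone: it bears a doubly bonded oxygen outside the ring and a single bond to O1. C9 is a methylene carbon. C7 carries a trifluoromethyl group and a benzene ring with a nitro group meta to C7. With O1 and C9 as its other partners, C7 has four different substituents and is drawn as a stereocentre.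

What do you find on the right side? Two molecules. One is carbon dioxide, made up of C8, O1 and the carbonyl oxygen. The other is an alkene with a methylene end at C9, and at its other end C7 bears the trifluoromethyl group and the nitro-substituted benzene ring. On this side C7 has three partners and is no stereocentre.

Now you can answer the opening question. C9-C8 breaks, and C7-O1 breaks; in the ring, these two bonds stand opposite each other. What is new on the product side? No atom has a new partner, but C9-C7 rises to a double bond, and O1-C8 rises to a double bond.

Electronic energies in the gas phase are used throughout; the geometries come from B3LYP-D3(BJ)/def2-SVP and stay the same at both levels; reaction energies are differences between the separate, relaxed molecules of the two sides. At M06-2X/def2-TZVP this step's reaction energy is -11.8 kcal/mol; at ωB97M-V/def2-TZVP it is -9.6 kcal/mol, a shift of +2.2 kcal/mol. In this class, with 172 steps counted, the median shift is +1.9 kcal/mol and eight of ten fall between +1.2 kcal/mol and +2.3 kcal/mol; this step, one of those counted, lies inside that span. For a further step in this class, the reaction energy at ωB97M-V/def2-TZVP is estimated as the one at M06-2X/def2-TZVP plus 1.9 kcal/mol, allowing 0.7 kcal/mol, as far as that span reaches from the median; that margin is on the change of level alone. On this step: -11.8 kcal/mol plus 1.9 kcal/mol gives -9.9 kcal/mol; at ωB97M-V/def2-TZVP the calculation gives -9.6 kcal/mol, 0.3 kcal/mol away, inside the margin.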